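`CC(=O)O[C:3]1=[CH:1][C@H:8]([SiH3:6])[CH:7]=[CH:9]1`

A: The silyl group sits on C8, a ring carbon that also carries a hydrogen, and C8 is bonded to C1 and C7. The acetoxy group sits on C3, which is joined to C1 and C9. Here is the step as drawn: `CC(=O)O[C:3]1=[CH:1][C@H:8]([SiH3:6])[CH:7]=[CH:9]1>>CC(=O)O[C:3]1=[CH:9][C@@H:7]([SiH3:6])[CH:8]=[CH:1]1`

B: What differs between the two sides?

A: The silyl carbon is C8 on the left and C7 on the right, and both sides have the same two groups on a five-membered ring. Si6-C8 breaks and Si6-C7 forms. C8-C1 rises to a double bond, and so does C9-C3. C7-C9 drops to a single bond, and so does C3-C1.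

The step drawn here, read from left to right, is a [1,5]-sigmatropic shift of a silyl group around a cyclopentadiene ring.

B: At which level was the geometry found?

A: The saddle point and the minima on both sides were optimised at B3LYP-D3(BJ)/def2-SVP. Every other level here is a single point on those geometries.

B: So how high is the barrier, and what does each of those other levels do to it?

A: Barriers are counted from the reactant at its lowest located minimum; unless something else is named they are given in electronic energy, in the gas phase, at B3LYP-D3(BJ)/def2-SVP.

B: Begin with a change of basis set alone: what does B3LYP-D3(BJ)/6-31G(d) do?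

A: Set against B3LYP-D3(BJ)/def2-SVP, B3LYP-D3(BJ)/6-31G(d)//B3LYP-D3(BJ)/def2-SVP moves the barrier, counted from the reactant at its lowest located minimum, by 0.0 kcal/mol, which counts as about the same, both in electronic energy in the gas phase.

B: Then another functional on that basis set: what happens at M06-2X/6-31G(d)?

A: Set against B3LYP-D3(BJ)/def2-SVP, M06-2X/6-31G(d)//B3LYP-D3(BJ)/def2-SVP lowers the barrier, counted from the reactant at its lowest located minimum, by 1.9 kcal/mol, both in electronic energy in the gas phase.

B: And with the basis set changed again, at M06-2X/def2-TZVP?

A: Set against B3LYP-D3(BJ)/def2-SVP, M06-2X/def2-TZVP//B3LYP-D3(BJ)/def2-SVP lowers the barrier, counted from the reactant at its lowest located minimum, by 2.6 kcal/mol, both in electronic energy in the gas phase.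

B: Two levels remain. What about ωB97X-D/6-311+G(d,p)?

A: Set against B3LYP-D3(BJ)/def2-SVP, ωB97X-D/6-311+G(d,p)//B3LYP-D3(BJ)/def2-SVP moves the barrier, counted from the reactant at its lowest located minimum, by 0.0 kcal/mol, which counts as about the same, both in electronic energy in the gas phase.

B: And ωB97X-D/def2-TZVP?

A: Set against B3LYP-D3(BJ)/def2-SVP, ωB97X-D/def2-TZVP//B3LYP-D3(BJ)/def2-SVP moves the barrier, counted from the reactant at its lowest located minimum, by 0.9 kcal/mol, which counts as about the same, both in electronic energy in the gas phase.

B: Now the barriers themselves, in the same order of levels, please.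

A: With the saddle point and the minima on both sides kept as optimised at B3LYP-D3(BJ)/def2-SVP, the barrier in electronic energy above the reactant at its lowest located minimum in the gas phase comes to 15.9 kcal/mol at B3LYP-D3(BJ)/def2-SVP, 15.9 kcal/mol at B3LYP-D3(BJ)/6-31G(d), 14.0 kcal/mol at M06-2X/6-31G(d), 13.3 kcal/mol at M06-2X/def2-TZVP, 16.0 kcal/mol at ωB97X-D/6-311+G(d,p) and 15.1 kcal/mol at ωB97X-D/def2-TZVP.

B: What separates the two sides in energy?

A: The calculation places them at a reaction energy of 0.0 kcal/mol in electronic energy between the separate, relaxed molecules of the two sides at B3LYP-D3(BJ)/def2-SVP in the gas phase. Next comes a reaction energy of 0.0 kcal/mol in electronic energy between the separate, relaxed molecules of the two sides at M06-2X/def2-TZVP//B3LYP-D3(BJ)/def2-SVP in the gas phase. The last entry here is a reaction energy of 0.0 kcal/mol in electronic energy between the separate, relaxed molecules of the two sides at ωB97X-D/def2-TZVP//B3LYP-D3(BJ)/def2-SVP in the gas phase.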